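`C[Si](C)(C)C[c:9]1[n:8][n:3][n:2](C)[n:4]1`

Question: what does exchanging the (trimethylsilyl)methyl group on C9 of a tetrazole for a 3-cyanophenyl group do to the barrier for loss of dinitrogen?

Both reactants have a ring of five atoms, with a methyl group on N2 and the varied group on C9. C9 is itself a reacting atom, bonded in the ring to N8 and N4. The two reactions as drawn are `C[Si](C)(C)C[c:9]1[n:8][n:3][n:2](C)[n:4]1>>C[Si](C)(C)C[C:9]#[N+:4][N-:2]C.[N:3]#[N:8]` and `C[n:2]1[n:3][n:8][c:9](-c2cccc(C#N)c2)[n:4]1>>C[N-:2][N+:4]#[C:9]c1cccc(C#N)c1.[N:3]#[N:8]`. In each, C9-N8 breaks and N2-N3 breaks. N3 and N8 leave as dinitrogen, and the open chain that remains joins C9 to N2 through N4.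

From the structures alone, the forecaster reasoned that the aryl ring would conjugate with C9 and delocalise the dipole developing at the transition state. The forecaster thought the meta cyano group would leave this conjugation in place. The forecaster argued that the (trimethylsilyl)methyl group could offer only weaker donation to cationic character on C9 and nothing to the anionic part of the dipole. The forecaster concluded that the 3-cyanophenyl member should have the lower barrier. The forecaster judged the gap to be the work of a second-order conjugative effect on a step dominated by breaking two ring bonds.

The level is ωB97M-V/def2-TZVP//B3LYP-D3(BJ)/def2-SVP in the gas phase and the energies are given in electronic energy, unless something else is named; a barrier is counted from the minimum at the reactant end of the path. The blind forecast that the 3-cyanophenyl member would have the lower barrier does not hold: the barrier in electronic energy above the minimum at the reactant end of the path at ωB97M-V/def2-TZVP//B3LYP-D3(BJ)/def2-SVP in the gas phase for the 3-cyanophenyl member, 52.9 kcal/mol, is higher than that for the (trimethylsilyl)methyl member, 50.1 kcal/mol. As for the size of the gap, the blind forecast of 2.5 kcal/mol for the gap by which the 3-cyanophenyl member would lie below the other, both barriers taken in electronic energy above the minimum at the reactant end of the path at ωB97M-V/def2-TZVP//B3LYP-D3(BJ)/def2-SVP in the gas phase, came out 5.3 kcal/mol too large. From one member to the other, the barrier in electronic energy above the minimum at the reactant end of the path at ωB97M-V/def2-TZVP//B3LYP-D3(BJ)/def2-SVP in the gas phase of the (trimethylsilyl)methyl member lies 2.8 kcal/mol below that of the 3-cyanophenyl member.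

Next come the two transition states. By bond order is meant the Wiberg bond order in the IAO basis, at B3LYP-D3(BJ)/def2-SVP. The transition state is late in both members. Take the two breaking bonds, C9-N8 and N2-N3: the two members are about the same in the mean share of their change in bond order that the two breaking bonds have made, the share of its change in bond order that C9-N8 has made, the share of its change in bond order that N2-N3 has made and the synchronicity, all at the transition state.

The step ends in dinitrogen and an open chain, `C[N-][N+]#CC[Si](C)(C)C` in one member and `C[N-][N+]#Cc1cccc(C#N)c1` in the other. For this end of the path, the reaction energy in electronic energy between the minima at the two ends of the path at ωB97M-V/def2-TZVP//B3LYP-D3(BJ)/def2-SVP in the gas phase for the (trimethylsilyl)methyl member, 25.4 kcal/mol, is lower than that for the 3-cyanophenyl member, 28.7 kcal/mol.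

The method behind the geometries offers a second pair of barriers. One is a barrier of 43.3 kcal/mol in electronic energy above the minimum at the reactant end of the path at B3LYP-D3(BJ)/def2-SVP in the gas phase for the (trimethylsilyl)methyl member. The other is a barrier of 44.8 kcal/mol in electronic energy above the minimum at the reactant end of the path at B3LYP-D3(BJ)/def2-SVP in the gas phase for the 3-cyanophenyl member.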